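To the forecaster the chlorine-bearing ring looked like a poor electrophile. The reaction as drawn is `c1(ccc(cc1)SC)OCc1n([c:4](c(Br)n1)[Cl:8])C.c1(cc[c:7](cc1)[O-:3])F>>Brc1nc(n(C)[c:4]1[O:3][c:7]1ccc(cc1)F)COc1ccc(SC)cc1.[Cl-:8]`. In kind, the step is an attack of an anion on a halogen-bearing aromatic carbon. C4-O3 forms and C4-Cl8 breaks, so the oxygen of the 4-fluorophenoxide ends up on the ring carbon that carried the chlorine. That carbon stands between the carbon with the bromine and the nitrogen with the methyl group.

The forecaster reasoned that the lone pair of the methylated nitrogen would feed into the ring. It reasoned that real help should come only from the other ring nitrogen, the neighbouring bromine and the chlorine itself. The arm with the thioether ring was expected to matter little. The forecaster judged the 4-fluorophenoxide a fairly weak nucleophile softened by its fluorine. In the gas phase the bare anion should be reactive, but the forecaster argued that weak contacts would hold the two partners together. It reasoned that part of this hold should be given up at the transition state. Charge would also have to be forced onto an unwilling ring. The forecaster concluded that these points should fix the height of the barrier.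

For the two bonds at C4, the forecaster expected a stretched carbon-chlorine bond at the transition state. It reasoned that a poorly activated ring would need close approach of the nucleophile before chloride departs, so the carbon-oxygen bond should be well formed but long.

The origin of structures and energies is a neural network potential, OrbMol v2. The zero is the complex of both partners, in gas-phase electronic energy.

For the step as drawn, the calculation arrives at a barrier of 28.2 kcal/mol. The blind guess of 27.0 kcal/mol for the barrier lies 1.2 kcal/mol under the calculated value. The balance of the whole step is a reaction energy that comes to -14.6 kcal/mol between the path's two minima, the products lying together as one complex. Just one starting arrangement and conformer of the partners was followed.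

Next come the bonds themselves. GFN2-xTB gave both the charges and the Wiberg bond orders. Around O3 and C4 the optimised structure shows a bond order of 1.20 for C7-O3 at the transition state, a bond order of 0.49 for C4-O3 and a bond order of 0.85 for C4-Cl8.

The lengths give a second view of the same atoms. On the oxygen side the computed geometries have C4-O3 at 1.35 Å at the path's product end and a C4-O3 distance of 1.77 Å in the transition state. The guess of 1.78 Å for C4-O3 is 0.01 Å longer than the calculated value. On the chlorine side they have C4-Cl8 measuring 1.70 Å at the path's reactant end and a C4-Cl8 distance of 1.81 Å at the saddle. The guess of 2.10 Å for C4-Cl8 is 0.29 Å longer than the calculated value. The potential imitates ωB97M-V/def2-TZVPD. One shift fitted to DFT on steps of this kind lowered the energy of the saddle point by three tenths of a kcal/mol.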